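Student: When `O=CCOCOO` gives off carbon monoxide, what happens along the way, and how high is the hill?

Start with the drawing, `OOCO[CH2:5][CH:2]=[O:6]>>[O+:6]#[C-:2].OOCO[CH3:5]`. C2 is the aldehyde carbon. It carries the hydrogen H2 and the doubly bonded oxygen O6, and its one remaining bond goes to the methylene carbon C5. On the other side of C5 sits an ether oxygen, and beyond that a further methylene group bearing the hydroperoxide end. The products are `[C-:2]#[O+:6]` and `[CH3:5]OCOO`. To get there, C5-C2 breaks, C2-H2 breaks, and C5-H2 forms. The reacting atoms C2, C5 and H2 make a ring of three atoms at the transition state.

What would somebody say who had only these structures? The forecaster pictured a shift of H2 from C2 to its neighbour C5 with the hydrogen bridging both carbons, and it reasoned that such a three-centre shift should be intrinsically costly. The ether oxygen on C5 was expected to ease the climb somewhat, and the chain further out was thought to be a spectator. The forecaster judged the strengths of the bonds made and unmade to be about in balance, so the saddle point should sit in the middle of the path. It expected the hydrogen transfer and the carbon-carbon cleavage to advance together. The forecaster assumed that the fragments would then separate smoothly, so that the path should have one stage and no intermediate.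

Now walk the path itself. Two conventions come in here, each said once. For the energies: unless something else is named, an energy here is an electronic energy at B3LYP-D3(BJ)/def2-SVP in the gas phase, and a barrier is counted from the minimum at the reactant end of the path. For the bonds: by bond order is meant the Wiberg bond order in the IAO basis, by charge the IAO charge.

Look at the three-atom ring on the way up, and ask where H2 stands relative to its two carbons and what the link between the carbons looks like: 24% into the stretch of the path in which the bonds change, the electronic energy at B3LYP-D3(BJ)/def2-SVP in the gas phase stands at 66.7 kcal/mol above the minimum at the reactant end of the path; C5-H2 is 2.21 Å long (bond order 0.00), C2-H2 is 1.09 Å long (0.92), C5-C2 is 2.08 Å long (0.71).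

Where does the top lie? The transition state comes at 35% of the stretch of the path in which the bonds change. At the summit the calculation gives a barrier of 84.4 kcal/mol in electronic energy above the minimum at the reactant end of the path at B3LYP-D3(BJ)/def2-SVP in the gas phase. A single-point energy on the same geometry yields a barrier of 87.6 kcal/mol in electronic energy above the minimum at the reactant end of the path at ωB97M-V/def2-TZVP//B3LYP-D3(BJ)/def2-SVP in the gas phase. On the height of the hill, the blind forecast of 78.0 kcal/mol for the barrier in electronic energy above the minimum at the reactant end of the path at B3LYP-D3(BJ)/def2-SVP in the gas phase lies 6.4 kcal/mol under the calculated value. As for the place of the summit, the blind forecast that the transition state would be central does not hold: judged by how far the bond changes have come, the transition state is early.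

Within that summit geometry the three bonds can be set side by side: C5-C2 is further along than C2-H2 at the transition state, and at the transition state, C5-H2 is less advanced than C5-C2.

Do the bonds change in sequence over the whole path? The blind forecast that the two bonds would change together along the path has the numbers leaning against it: they put the breaking of C5-C2 ahead of the hydrogen transfer, though not by enough on every measure for a firm call.

Next go to the far end and look again at the same three distances, now asking to which carbon H2 belongs and how distant the carbon monoxide fragment is from C5: 98% into the stretch of the path in which the bonds change, the electronic energy at B3LYP-D3(BJ)/def2-SVP in the gas phase stands at 10.7 kcal/mol above the minimum at the reactant end of the path; C5-H2 is 1.11 Å long (bond order 0.90), C2-H2 is 1.98 Å long (0.05), C5-C2 is 2.85 Å long (0.04).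

One question remains, the number of stages between the two ends. The blind forecast that the path would run in one stage holds: the path has a single stage.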